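The forecaster thought at once of a cycloaddition in which the two molecules would join in a single act. I keep that thought in mind and read the structures for myself.

Here is the reaction as drawn: `C=C[C:3]#[N+:9][O-:7].O=[N+]([O-])/[CH:1]=[CH:6]/C(F)(F)F>>C=C[C:3]1=[N:9][O:7][C@H:1]([N+](=O)[O-])[C@H:6]1C(F)(F)F`. To fix the names, partner A is `C=C[C:3]#[N+:9][O-:7]`, which bears C3, O7 and N9, and partner B is `O=[N+]([O-])/[CH:1]=[CH:6]/C(F)(F)F`, which bears C1 and C6. C3 carries a vinyl group. N9 sits between C3 and O7. On the alkene, C1 carries the nitro group and C6 carries the trifluoromethyl group. C3-C6 forms. O7-C1 forms. The product holds a ring of C3, N9, O7, C1 and C6. That is a ring of five atoms.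

Now the rest of the forecast, before I look at any number. The forecaster reasoned that the carbon-carbon contact would be the tighter of the two at the saddle point. It reasoned that the oxygen end would stay distant, because the nitro group should leave C1 a poor partner for oxygen. The forecaster argued that the groups on both alkene carbons would speed the addition. It thought that this orientation would be a mismatch and would add to the climb. The forecaster assumed that the vinyl group would steady the dipole somewhat, which should add a little again. The forecaster judged that a strongly energy-releasing addition with long forming bonds should have its saddle point near the reactant side.

I go to the geometry. I ask how close C3 and C6 are at the top. The optimised saddle point has C3-C6 measuring 2.17 Å at the transition state. On that distance, the forecast of 2.15 Å for C3-C6 was 0.02 Å too short, which counts as a hit. I commit to that and move on to the oxygen end. There I find O7-C1 measuring 2.23 Å. The forecast of 2.50 Å for O7-C1 was 0.27 Å too long. For scale, the finished ring shows C3-C6 measuring 1.52 Å at the product end of the path and O7-C1 measuring 1.41 Å.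

Next question: which way does charge move between the two molecules? I look at the frontier orbitals. In the calculation, the gap from the HOMO of partner A to the LUMO of partner B at B3LYP-D3(BJ)/def2-SVP, 3.4 eV, is smaller than the gap from the HOMO of partner B to the LUMO of partner A at B3LYP-D3(BJ)/def2-SVP, 7.1 eV. The charges need a definition: bond orders are Wiberg bond orders in the IAO basis and charges are IAO charges, at B3LYP-D3(BJ)/def2-SVP. With that settled, partner A has given up 0.10 e of charge at the transition state.

Now the bonds themselves. How far have they come? For the carbon-carbon contact, C3-C6 has made 33% of its change in bond order at the transition state. For the oxygen end, O7-C1 has made 23% of its change in bond order. The alkene bond stands at a C6-C1 bond order of 1.55, and the dipole shows a C3-N9 bond order of 2.05. I also note a synchronicity of 0.83 at the transition state. As for the course of the path, along the path the bonds change in one stage. Where does that leave the saddle point along the way? The blind forecast that the transition state would be early holds: the saddle point is early.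

Energies come now, and they need a convention: energies are given in electronic energy at ωB97M-V/def2-TZVP//B3LYP-D3(BJ)/def2-SVP in the gas phase, unless something else is named, and a barrier is counted from the separated molecules. I take the overall change across the reaction. The computed result is a reaction energy of -51.7 kcal/mol in electronic energy between the separate, relaxed molecules of the two sides at ωB97M-V/def2-TZVP//B3LYP-D3(BJ)/def2-SVP in the gas phase.

What does a medium do to the climb? In the polar case, going from the gas phase to the SMD (solvation model based on density) continuum model of acetonitrile at B3LYP-D3(BJ)/def2-SVP, in electronic energy, raises the barrier, counted from the separated molecules, by 1.5 kcal/mol. I leave it at that.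

How high is the climb at other levels on the same geometry? One functional yields a barrier of 4.6 kcal/mol in electronic energy above the separated molecules at B3LYP-D3(BJ)/def2-SVP in the gas phase. Another yields a barrier of 9.8 kcal/mol in electronic energy above the separated molecules at M06-2X/6-311+G(d,p)//B3LYP-D3(BJ)/def2-SVP in the gas phase. Then the reference value, the one I came for. I get a barrier of 9.6 kcal/mol in electronic energy above the separated molecules at ωB97M-V/def2-TZVP//B3LYP-D3(BJ)/def2-SVP in the gas phase. Regarding this height, the blind forecast of 14.0 kcal/mol for the barrier in electronic energy above the separated molecules at ωB97M-V/def2-TZVP//B3LYP-D3(BJ)/def2-SVP in the gas phase was 4.4 kcal/mol too high.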